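`Br[C:3]#[N+:4][O-:6].C/[CH:2]=[CH:1]/c1cc(F)cc(F)c1`

Five reacting atoms form the ring in which the bonds change at the saddle point: C1, C2, C3, N4 and O6. What has to be known first is where these atoms come from, and the step is drawn as `Br[C:3]#[N+:4][O-:6].C/[CH:2]=[CH:1]/c1cc(F)cc(F)c1>>C[C@@H:2]1[C:3](Br)=[N:4][O:6][C@H:1]1c1cc(F)cc(F)c1`. The step drawn here, read from left to right, is a 1,3-dipolar cycloaddition of a nitrile oxide to an alkene.

Read both sides before asking for any energy. On the left, C3 carries the bromine and is triply bonded to N4, which carries O6. In the other molecule C1 and C2 are joined by a double bond; C1 carries the difluorophenyl ring and C2 the methyl group. On the right, C3-C2 forms, O6-C1 forms, C2-C1 drops to a single bond, and C3-N4 is drawn double.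

A sceptic asks next where the structures were obtained. The saddle point and the minima on both sides were optimised at B3LYP-D3(BJ)/def2-SVP, and every other level in this account is a single point on those geometries. How much does a barrier depend on the level named beside it? What does each change of level do to the number, and how high is the barrier at each? Unless something else is named, barriers are counted from the separated molecules and given in electronic energy, in the gas phase, at B3LYP-D3(BJ)/def2-SVP.

Begin with the changes, one level at a time. With the basis set of the geometry's own level kept, in electronic energy in the gas phase, the change from B3LYP-D3(BJ)/def2-SVP to B3LYP/def2-SVP//B3LYP-D3(BJ)/def2-SVP raises the barrier, counted from the separated molecules, by 8.2 kcal/mol. The next question concerns an exchange of the basis set alone, and for that exchange, in electronic energy in the gas phase, the change from B3LYP-D3(BJ)/def2-SVP to B3LYP-D3(BJ)/6-31G(d)//B3LYP-D3(BJ)/def2-SVP lowers the barrier, counted from the separated molecules, by 2.3 kcal/mol. On that basis set another density functional now takes over, and in electronic energy in the gas phase, the change from B3LYP-D3(BJ)/def2-SVP to M06-2X/6-31G(d)//B3LYP-D3(BJ)/def2-SVP raises the barrier, counted from the separated molecules, by 4.5 kcal/mol. That density functional then meets a third basis set, where in electronic energy in the gas phase, the change from B3LYP-D3(BJ)/def2-SVP to M06-2X/def2-TZVP//B3LYP-D3(BJ)/def2-SVP raises the barrier, counted from the separated molecules, by 8.4 kcal/mol. One level remains to be checked, back on the basis set of the geometry's own level, and in electronic energy in the gas phase, the change from B3LYP-D3(BJ)/def2-SVP to ωB97X-D/def2-SVP//B3LYP-D3(BJ)/def2-SVP raises the barrier, counted from the separated molecules, by 5.0 kcal/mol.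

Those are changes; the sceptic still wants the barriers themselves. One set of structures, the saddle point and the minima on both sides as optimised at B3LYP-D3(BJ)/def2-SVP, gives a barrier in electronic energy above the separated molecules in the gas phase of 4.7 kcal/mol at B3LYP-D3(BJ)/def2-SVP, 12.9 kcal/mol at B3LYP/def2-SVP, 2.4 kcal/mol at B3LYP-D3(BJ)/6-31G(d), 9.2 kcal/mol at M06-2X/6-31G(d), 13.1 kcal/mol at M06-2X/def2-TZVP and 9.7 kcal/mol at ωB97X-D/def2-SVP.

One quantity is still open: what separates the two sides of the step at each level? At the geometry's own level the calculation arrives at a reaction energy that comes to -47.8 kcal/mol in electronic energy between the separate, relaxed molecules of the two sides at B3LYP-D3(BJ)/def2-SVP in the gas phase. With the basis set kept, the same geometries yield a reaction energy that comes to -40.3 kcal/mol in electronic energy between the separate, relaxed molecules of the two sides at B3LYP/def2-SVP//B3LYP-D3(BJ)/def2-SVP in the gas phase. The exchanged basis set brings a reaction energy that comes to -53.6 kcal/mol in electronic energy between the separate, relaxed molecules of the two sides at B3LYP-D3(BJ)/6-31G(d)//B3LYP-D3(BJ)/def2-SVP in the gas phase. The other density functional on that basis set brings a reaction energy that comes to -59.9 kcal/mol in electronic energy between the separate, relaxed molecules of the two sides at M06-2X/6-31G(d)//B3LYP-D3(BJ)/def2-SVP in the gas phase, and on the third basis set a reaction energy that comes to -51.6 kcal/mol in electronic energy between the separate, relaxed molecules of the two sides at M06-2X/def2-TZVP//B3LYP-D3(BJ)/def2-SVP in the gas phase. The remaining level closes the series with a reaction energy that comes to -54.4 kcal/mol in electronic energy between the separate, relaxed molecules of the two sides at ωB97X-D/def2-SVP//B3LYP-D3(BJ)/def2-SVP in the gas phase.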